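The forecaster could see the two drawn structures, the list of bonds that change, and the method and medium asked about; it could see no energy, no distance and no bond order from the calculation. The reactant `Nc1n[c:3](O)[cH:5][nH:8]1` is a five-membered ring with two nitrogen atoms, an amino group on the carbon between them and a hydroxyl group on C3. With labels on the reacting atoms the step reads `Nc1n[c:3](O)[cH:5][nH:8]1>>NC1=N[C@H:3](O)[C-:5]=[NH+:8]1`. The hydrogen H5 sits on C5, the ring carbon next to C3. In the step C5-H5 breaks and C3-H5 forms, so H5 moves from one carbon to its neighbour. The reacting atoms C3, H5 and C5 make up a ring of three atoms at the transition state. In the product `NC1=N[C@H:3](O)[C-:5]=[NH+:8]1` the carbon C3 carries four single bonds, C5 is drawn with a negative formal charge, and N8 is drawn with a positive one.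

From these structures the forecaster reasoned that no outside acid or base helps, so that H5 would have to travel as a bridging atom over C3 and C5. It reasoned that such a three-centre arrangement should be costly, because the hydrogen would have to lie off both bond axes at once. The forecaster argued that the product should stand high above the reactant, since the cyclic conjugation of the ring would be given up and separated charges would have to be carried without a surrounding medium. The forecaster held that the hydroxyl group on C3 would not ease the move, and that the nitrogen atoms would spread the new positive charge only in part. On the barrier it therefore expected a very high value. The forecaster concluded that a transition state on the way to so costly a product should look like that product. It expected the new bond to C3 to be short already and the old bond to C5 to be stretched, with H5 expected to sit closer to C3 while still bridging.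

Geometry comes first in the calculation. The hydrogen starts with a C5-H5 distance of 1.08 Å at the reactant end of the path and ends with a C3-H5 distance of 1.12 Å at the product end of the path. Between these two points the saddle point shows lengths of 1.25 Å for C3-H5 and 1.49 Å for C5-H5 at the transition state. For the electronic side a convention is needed: by bond order is meant the Wiberg bond order in the IAO basis, by charge the IAO charge, at B3LYP-D3(BJ)/def2-SVP. At the saddle point the calculation gives a bond order of 0.56 for C3-H5 at the transition state and a bond order of 0.32 for C5-H5. Expressed as progress, the two forming and breaking bonds have made 66% of their change in bond order on average. The ring bonds beside the migrating hydrogen respond as well: the calculation gives a bond order of 1.15 for C3-C5 and a bond order of 1.26 for C5-N8. The charges tell how the hydrogen travels. The calculation gives a charge of 0.15 e on H5 at the reactant end of the path and a charge of 0.17 e on H5 at the transition state. As for the course of the path, along the path the bonds change in one stage.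

The question of height remains, and it needs a convention too: what follows is electronic energy at ωB97M-V/def2-TZVP on geometries from B3LYP-D3(BJ)/def2-SVP in the gas phase wherever nothing else is named, with each barrier counted from the minimum at the reactant end of the path. The calculation gives a 60.0 kcal/mol barrier in electronic energy above the minimum at the reactant end of the path at ωB97M-V/def2-TZVP//B3LYP-D3(BJ)/def2-SVP in the gas phase. The product end is described by a reaction energy of 50.5 kcal/mol in electronic energy between the minima at the two ends of the path at ωB97M-V/def2-TZVP//B3LYP-D3(BJ)/def2-SVP in the gas phase. Other functionals can be applied to the same geometry: the same saddle point gives a barrier in electronic energy above the minimum at the reactant end of the path in the gas phase of 64.0 kcal/mol at B3LYP-D3(BJ)/def2-SVP, 62.4 kcal/mol at M06-2X/def2-TZVP and 60.0 kcal/mol at ωB97M-V/def2-TZVP.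

The guesses can now be taken one by one. On the forming bond, the blind forecast of 1.27 Å for C3-H5 at the transition state came out 0.02 Å too long, which counts as a hit. On the breaking bond, the forecast of 1.42 Å for C5-H5 came out 0.07 Å too short, which counts as a hit. On the place of the saddle point along the path, the blind forecast that the transition state would be late holds: the transition state is late. On the height, the blind forecast of 72.0 kcal/mol for the barrier in electronic energy above the minimum at the reactant end of the path at ωB97M-V/def2-TZVP//B3LYP-D3(BJ)/def2-SVP in the gas phase came out 12.0 kcal/mol too high.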